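The job in `C[N:1]=[N+:7]=[N-:2].COC(C[C:6]#[CH:4])OC>>COC(C[c:6]1[n:1](C)[n:7][n:2][cH:4]1)OC` is to make two new bonds, N1-C6 and N2-C4, and to cut no link between atoms outright. Along the way the triple bond C6-C4 gives up its triple character, and N1-N7 gives up the double bond drawn in the azide, while N7-N2 stays double in the Kekulé form of the aromatic product. The left-hand partner is methyl azide, a chain of three nitrogens. N1 carries the methyl group, N7 stands in the middle with a formal plus charge, and N2 sits bare at the end with a formal minus charge. The right-hand partner is a terminal alkyne. C4 carries the hydrogen at the end of the chain. C6 carries a methylene group, and that methylene leads on to a carbon holding one hydrogen and two methoxy groups. The product has a new five-membered ring of three nitrogens and two carbons, with no formal charges left on it. In that ring, N1 and C6 are neighbours that each carry a substituent, and C4 bears the one ring hydrogen.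

The numbers of 52 reactions of our own computing, each, as drawn, a 1,3-dipolar cycloaddition of an azide to an alkyne, stand together on a card (a summary in numbers, counted over reactions of one class) of this reaction's class; these reactions all pair an azide with a terminal alkyne; for each the path counted is the one that bonds the substituted carbon of the alkyne to the substituted nitrogen of the azide. From one of the card's reactions to the next the group on the azide's nitrogen and the group on the methylene carbon beside a terminal triple bond change; nothing else that is drawn differs among them. The setting: electronic energy, ωB97M-V/def2-TZVP//B3LYP-D3(BJ)/def2-SVP, the gas phase; a barrier is measured from the separated molecules. 18.0 kcal/mol is the card's median barrier, and 16.4 kcal/mol to 19.3 kcal/mol holds eight of ten of its barriers. With each member left out in turn, the median of the others misses its barrier by 1.1 kcal/mol on the mean and comes within two kcal/mol for 88% of them. This reaction's own estimate, made without it, is 18.0 kcal/mol. Computed, this reaction's barrier comes to 19.2 kcal/mol. That lies at the upper edge of the span of the card's middle eight tenths, within 0.1 kcal/mol of that end. The estimate is 1.2 kcal/mol too low; this miss is about as large as the card's mean error, 1.1 kcal/mol. At the saddle point, eight of ten of the card's reactions show N1-C6 at 2.20 Å to 2.25 Å; estimate 2.23 Å, calculation 2.24 Å; eight of ten of the card's reactions show N2-C4 at 2.10 Å to 2.16 Å; estimate 2.12 Å, calculation 2.12 Å. Of the two forming bonds, estimate and calculation have the same one as the longer: N1-C6.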